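The bonds that have to be made and broken are read from the atom labels of the reaction as drawn, `C/[CH:3]=[N+:4](/C)[O-:7].COC[C:1](C(F)F)=[O:2]>>COC[C@:1]1(C(F)F)[O:7][N:4](C)[C@@H:3](C)[O:2]1`. The step drawn here, read from left to right, is a 1,3-dipolar cycloaddition of a nitrone to a carbonyl group. The new bond C3-O2 joins the carbon of the nitrone's carbon-nitrogen double bond to the carbonyl oxygen. The new bond O7-C1 joins the nitrone's oxygen to the carbonyl carbon. C3-N4 drops to a single bond, and O2-C1 drops to a single bond. Two separate molecules stand on the left. One is the nitrone, in which N4 carries a formal positive charge and O7 a formal negative charge. Its carbon C3 bears a methyl group and one hydrogen, and N4 bears a methyl group. The other molecule holds the carbonyl group, and its carbon C1 bears a methoxymethyl group and a difluoromethyl group. One molecule stands on the right, and it carries no formal charges. Its core is a saturated five-membered ring of two carbons, two oxygens and one nitrogen. The ring runs from C1 through O7, N4, C3 and O2 and back to C1. C1 and C3 are each bonded to four different groups in the product, and each is a stereocentre drawn with a defined configuration.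

The class is one in which two molecules become one; the level is B3LYP-D3(BJ)/def2-SVP in the gas phase, for geometries and harmonic frequencies too; for both reaction energies the reactant side's energy is taken off the product side's: a difference between the separate, relaxed molecules of the two sides; each species counts as an ideal gas at 1 atm, 298.15 K. The electronic reaction energy of this step, -22.0 kcal/mol, becomes -2.9 kcal/mol in free energy: the correction amounts to +19.1 kcal/mol. By itself the entropy term is +16.3 kcal/mol: of two molecules' translation and rotation only one molecule's is left in the product; zero-point energy and thermal enthalpy make up the other +2.8 kcal/mol of the correction. Over 22,021 computed steps of every class in which two molecules become one (up to 28 non-hydrogen atoms), +18.1 kcal/mol is the median correction, and from +16.1 kcal/mol to +19.7 kcal/mol lie four in five; without a class to go by, the estimate is the electronic reaction energy plus 18.1 kcal/mol, give or take 2.0 kcal/mol. That count is mostly of cycloadditions, though, and a whole class of any kind can lie outside its margin, often at about 15 kcal/mol. Narrowed to this class (36 counted steps) the median correction is +18.1 kcal/mol and four in five fall between +17.3 kcal/mol and +18.7 kcal/mol; this step lies over that range. With the class known, add 18.1 kcal/mol to a further step's electronic reaction energy to get the one in free energy, with a margin of 0.8 kcal/mol (how far that range reaches from its median); neither margin says how accurate a reaction energy is at this level: each measures the spread of the correction. For this step the coarser estimate is -3.9 kcal/mol, the computed value -2.9 kcal/mol: 1.0 kcal/mol away, inside the coarser rule's margin of 2.0 kcal/mol. By the class's rule the estimate is -22.0 kcal/mol plus 18.1 kcal/mol, or -3.9 kcal/mol: a gap of 1.0 kcal/mol to the computed -2.9 kcal/mol, outside that rule's margin of 0.8 kcal/mol; of the two rules neither lands nearer.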